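Problem: for the step `C[N:8](O)[C@H:4](C)[NH:3][CH3:6]>>[H]/[N:3]=[CH:4]/C.C[N:8](O)[CH3:6]`, how high is the barrier, and what is the reaction energy? The convention for the answer is this: what follows is electronic energy at B3LYP-D3/TZVP in the gas phase wherever nothing else is named, with each barrier counted from the reactant as the data set optimised it on its own. Bond orders and charges are ours, at B3LYP-D3(BJ)/def2-SVP on the geometries of the RGD1 data set; the energies are that set's own, at B3LYP-D3/TZVP; the set assigned the saddle point to this reaction with a trained classifier, and it reports no path followed from it at a DFT level.

Solution. Read the reactant `C[N:8](O)[C@H:4](C)[NH:3][CH3:6]` as drawn. The carbon C4 carries a methyl group, a hydrogen and two nitrogens. One of them is N3, which bears a hydrogen and the methyl carbon C6. The other is N8, which bears a methyl group and a hydroxyl group. On the product side there are two molecules, `[H]/[N:3]=[CH:4]/C` and `C[N:8](O)[CH3:6]`. In the first, N3 keeps its hydrogen and is doubly bonded to C4. In the second, N8 holds the methyl carbon C6 beside its own methyl and hydroxyl groups.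

Setting the two sides next to each other gives the list of bonds. C6-N8 forms. C6-N3 breaks. C4-N8 breaks. C4-N3 rises to a double bond. The four reacting atoms C6, N8, C4 and N3 close a ring of four atoms at the transition state, with the methyl carbon held between the two nitrogens.

What does that ring look like at the saddle point? The calculation gives C6-N8 at 2.06 Å and C6-N3 at 2.31 Å and C4-N8 at 1.53 Å at the transition state. For what comes next, the charges are IAO charges and the bond orders are of Wiberg's kind, in the IAO basis, at B3LYP-D3(BJ)/def2-SVP on the data set's geometries.

How strongly is the methyl carbon bound to each nitrogen there? The calculation gives a bond order of 0.45 for C6-N8 at the transition state and a bond order of 0.46 for C6-N3.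

How far has each of the three forming and breaking bonds changed? By the computed bond orders, C6-N8 stands at 44% of its change in bond order, and C6-N3 stands at 56% of its change in bond order. For the bond between C4 and the hydroxylamine nitrogen, C4-N8 stands at 12% of its change in bond order. The calculation adds that C6-N8 is further along than C4-N8 at the transition state, and that C6-N3 is further along than C4-N8 at the transition state.

How evenly do the bonds change, and where does the saddle point lie between the two sides? The calculation gives a synchronicity of 0.66 at the transition state. As a mean, on average the three forming and breaking bonds stand at 37% of their change in bond order at the transition state, and the saddle point is early.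

Has the bond that is drawn double in the imine product taken on that character at the saddle point? The calculation gives a bond order of 1.14 for C4-N3 at the transition state.

How high is the climb to this four-membered ring? The calculation gives a barrier in electronic energy at B3LYP-D3/TZVP in the gas phase (above the reactant as the data set optimised it on its own) that comes to 83.6 kcal/mol.

How do the two sides compare in energy? The calculation gives a reaction energy of 13.0 kcal/mol in electronic energy at B3LYP-D3/TZVP in the gas phase (between the molecules of the two sides, each as the data set optimised it on its own).

What does the back reaction, from imine and hydroxylamine, have to overcome? The calculation gives a reverse barrier in electronic energy at B3LYP-D3/TZVP in the gas phase (above the separate products, each as the data set optimised it on its own) that comes to 70.6 kcal/mol.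

The answer: a barrier of 83.6 kcal/mol in electronic energy at B3LYP-D3/TZVP in the gas phase (above the reactant as the data set optimised it on its own); a reaction energy of 13.0 kcal/mol in electronic energy at B3LYP-D3/TZVP in the gas phase (between the molecules of the two sides, each as the data set optimised it on its own).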